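What the forecaster could see: the two structures, the bonds that change, the level and the medium, and what was being asked. What it could not see: any number from the calculation, so no energy, no distance and no bond order. The step as drawn is `C[C:9](=[O:1])[C@@H:7](C1OCCO1)[SiH3:2]>>C/[C:9]([O:1][SiH3:2])=[CH:7]/C1OCCO1`. The step drawn here, read from left to right, is a 1,3-shift of a silyl group from carbon to oxygen.

Reading the left side first: C7 carries the silyl group, a hydrogen and a five-membered ring with two oxygens in it, and it is joined to C9. C9 carries a methyl group and the carbonyl oxygen O1. On the right side silicon is bonded to O1, and C7 keeps its hydrogen, the ring and C9. So Si2-C7 breaks and Si2-O1 forms. C9-O1 drops to a single bond and C7-C9 rises to a double bond. The ring and the methyl group stay where they are.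

Now the forecast, in brief. The forecaster reasoned that the silyl group would travel from C7 to O1 by an intramolecular, concerted path. It pictured a tight cyclic arrangement with silicon partly bonded to both atoms. It reasoned that silicon would tolerate such a hypervalent arrangement better than carbon. The forecaster argued that the tight ring and the need to bend the carbonyl would be the main costs of the step. The forecaster concluded that these two costs would fix the barrier, and it guessed one value for it. The forecaster expected a central transition state because the silicon-carbon bond should be stretched only partway and the silicon-oxygen bond should still be far from its final length. It guessed one distance for each of these two bonds at the transition state, both stretched beyond a normal bond.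

Now the calculation, with a convention to settle before any energy: unless something else is named, barriers are counted from the minimum at the reactant end of the path and given in free energy (low modes after Grimme, 1 atm), in the gas phase, at ωB97X-D/def2-TZVP//B3LYP-D3(BJ)/def2-SVP.

The climb to the saddle point comes out as a 30.8 kcal/mol barrier in free energy (low modes after Grimme, 1 atm) above the minimum at the reactant end of the path at ωB97X-D/def2-TZVP//B3LYP-D3(BJ)/def2-SVP in the gas phase. The blind forecast of 28.0 kcal/mol for the barrier in free energy (low modes after Grimme, 1 atm) above the minimum at the reactant end of the path at ωB97X-D/def2-TZVP//B3LYP-D3(BJ)/def2-SVP in the gas phase proved 2.8 kcal/mol too low. Over the whole step there is a -4.9 kcal/mol reaction energy in free energy (low modes after Grimme, 1 atm) between the minima at the two ends of the path at ωB97X-D/def2-TZVP//B3LYP-D3(BJ)/def2-SVP in the gas phase. The path runs in one stage, and the saddle point has a single imaginary frequency of 375i cm-1.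

On to the geometry. Start with the silicon-carbon contact, which opens with Si2-C7 measuring 1.92 Å at the reactant end of the path. Next comes Si2-C7 measuring 2.27 Å at the transition state. The forecast of 2.30 Å for Si2-C7 proved 0.03 Å too long, which counts as a hit.

The oxygen side is best read from the other end of the path, with Si2-O1 measuring 1.69 Å at the product end of the path. Back at the saddle point there is Si2-O1 measuring 1.95 Å at the transition state. The forecast of 1.95 Å for Si2-O1 proved exactly right, which counts as a hit.

Next, the electronic side of the saddle point. One note on the measures I use for it: the charges are IAO charges and the bond orders are of Wiberg's kind, in the IAO basis, at B3LYP-D3(BJ)/def2-SVP. The two bonds on silicon come in with an Si2-O1 bond order of 0.42 at the transition state and an Si2-C7 bond order of 0.38. The pair around C9 stands at a C7-C9 bond order of 1.28 and a C9-O1 bond order of 1.43.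

The charges go in pairs, each atom at both points. The opening pair is Si2 with a charge of 0.64 e at the reactant end of the path beside Si2 with a charge of 0.76 e at the transition state. Then there is O1 with a charge of -0.42 e at the reactant end of the path beside O1 with a charge of -0.48 e at the transition state. The third pair is C7 with a charge of -0.43 e at the reactant end of the path beside C7 with a charge of -0.43 e at the transition state.

What remains is the position of the saddle point along the path. As for progress, Si2-O1 has covered 53% of the way to its product bond order, and Si2-C7 has covered 55% of the way to its product bond order. On average the two forming and breaking bonds stand at 54% of their change in bond order, with a synchronicity of 0.98 at the transition state. The blind forecast that the transition state would be central holds: the saddle point is central.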